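`COC(=O)[C:7](C#N)=[N+:6]=[N-:2].C[C:4]#[C:3]C#N`

The bonds to be made are C7-C3 and N2-C4, and no bond is broken outright in the reaction `COC(=O)[C:7](C#N)=[N+:6]=[N-:2].C[C:4]#[C:3]C#N>>COC(=O)[C@@:7]1(C#N)[N:6]=[N:2][C:4](C)=[C:3]1C#N`. Two bonds form and two others change in the drawing. C7-N6 drops to a single bond. C3-C4 drops from a triple to a double bond. N6-N2 is drawn as a double bond on both sides of the arrow.

What do the two molecules bring to these bonds? In the diazo compound, C7 carries a methyl ester group and a cyano group and is joined to the chain of N6 and N2, with a formal plus charge on N6 and a formal minus charge on N2. The chain ends at N2, which has no other neighbour. In the alkyne, C4 carries a methyl group and C3 carries a cyano group, and the two carbons are joined by the triple bond C3-C4.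

Which end of the alkyne meets which end of the chain? The two ends of the triple bond are different, and the drawn product settles the pairing. N2 is bonded to C4, the carbon with the methyl group, and C7 is bonded to C3, the carbon with the cyano group. The two cyano groups end up on neighbouring ring atoms, C7 and C3.

What structure comes out? The product is a ring of five atoms, with C7, N6, N2, C4 and C3 in that order around it. N6 and N2 are joined by a double bond, C4 and C3 by another, and the formal charges of the chain are gone. C7 has four different neighbours, namely the ester group, the cyano group, N6 and C3, and it is a stereocentre, drawn with one definite configuration. The ester group and the two cyano groups stand outside the list of bonds that change.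

What shape does the crossing take? At the saddle point the reacting atoms form a ring of five atoms, and the ester carbonyl group is s-cis to the reacting C7-N6 double bond. C7-C3 and N2-C4 form in the same step.

How high is this saddle point? No structure was relaxed in a solvent: each number there rests on single points at the gas-phase geometries and is set against the gas phase; energies are electronic, at B3LYP-D3(BJ)/def2-SVP, the barrier counted from the complex of the two partners; 0.5 kcal/mol or less counts as about the same. The calculation finds a barrier of 25.3 kcal/mol in the gas phase for this step. For acetonitrile, the conductor-like model raises the barrier by 0.9 kcal/mol; SMD raises it by 1.0 kcal/mol. For toluene, the conductor-like model raises the barrier by 0.4 kcal/mol; SMD raises it by 0.9 kcal/mol: the first counts as about the same as in the gas phase. Acetonitrile and toluene leave the barrier about where the other does, 0.5 kcal/mol apart, both in the conductor-like model.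

Charges are IAO charges. The labelled atoms are C7, N6 and N2 of the diazo end and C4 and C3 of the triple bond, and the bonds that change at them are C7-C3, N2-C4, C7-N6, C3-C4 and N6-N2, the last in its computed bond order but not in the drawing. At the transition state the labelled atoms bear 0.25 e less charge, signs aside, than at the reactant end of the path. In every 100 steps computed alike whose labelled atoms bear over 0.10 e less charge, signs aside, at the transition state, acetonitrile in the conductor-like model lowers the barrier in 31, raises it in 33 and leaves it about the same in 36: this step belongs to the 33 with the higher barrier; in SMD acetonitrile raises this step's barrier.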